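Read as drawn, the reaction `[H]/N=[CH:9]/[NH:6][C:4](N)=[O:7]>>[H]/N=[CH:9]/[O:7]/[C:4](N)=[N:6]/[H]` starts at a urea unit: C4 bears the carbonyl oxygen O7, an unsubstituted amino group and N6, and N6 bears one hydrogen and the carbon C9, which stands double-bonded to a further nitrogen with its own hydrogen. What changes in this step is this: a carbon-oxygen bond forms, a carbon-nitrogen bond breaks, a carbon-nitrogen single bond becomes a double bond and a carbon-oxygen double bond becomes a single bond; the class of this step holds steps that start from one molecule, taken from two public data sets and computed anew, that share one pattern of such changes with it. In the steps of one class the same bonds change and the same ones share an atom; the members have at most 10 non-hydrogen atoms. Both N6 and O7 are attached to C4, which places them one atom apart, and C9 is attached to N6 alone of the pair. The imine carbon changes partner within the one molecule: the C9-O7 bond forms and the N6-C9 bond breaks in the same step. Around C4, N6-C4 rises to a double bond and C4-O7 drops to a single bond. At the saddle point the reacting atoms C9, N6, C4 and O7 form a ring of four atoms. What is new in the product is an oxygen bridge: O7 now bears C9 and C4 through single bonds, N6 bears its hydrogen and a double bond to C4, and the urea unit has become an isourea whose oxygen carries the imine carbon. Counted from the minimum at the reactant end of the path: electronic energies, gas phase, geometries from B3LYP-D3(BJ)/def2-SVP throughout. This step's barrier is 62.2 kcal/mol at M06-2X/def2-TZVP and 60.6 kcal/mol at ωB97M-V/def2-TZVP: it moves by -1.6 kcal/mol. In its class, 122 steps computed alike, the same change comes to -2.3 kcal/mol in the median and to between -3.6 kcal/mol and -1.6 kcal/mol in eight of ten: this step lies at the upper edge of that span. The barrier at ωB97M-V/def2-TZVP of a next step computed alike is estimated by its barrier at M06-2X/def2-TZVP with the class's median added, give or take 1.3 kcal/mol: eight of ten or more of the counted steps lay inside. If nothing is added, this step's barrier at M06-2X/def2-TZVP is 1.6 kcal/mol off the one at ωB97M-V/def2-TZVP; the class's median added gives a sum of 59.9 kcal/mol, 0.7 kcal/mol away: within the allowance. This step is itself among the 122 steps counted.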